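`CC(=O)N(C)[C:10](C)=[CH2:1].C[C:5](=[O:8])[O:2][OH:6]>>CC(=O)N(C)[C@@:10]1(C)[CH2:1][O:6]1.C[C:5]([OH:8])=[O:2]`

`CC(C)[C:10](C)=[CH2:1].C[C:5](=[O:8])[O:2][OH:6]>>CC(C)[C@@:10]1(C)[CH2:1][O:6]1.C[C:5]([OH:8])=[O:2]`

The two reactions drawn here belong to one class: read from left to right, each is an epoxidation of an alkene by a peracid (the Prilezhaev reaction).

Both reactions share the oxidant, peracetic acid, in which C5 bears a methyl group, a double bond to O8 and a single bond to O2, while O2 is bonded to O6 and O6 carries H6. In both, the alkene has a terminal methylene carbon, C1, double-bonded to C10, and C10 carries a methyl group. The bond changes are the same in both: C1-O6 and C10-O6 form, while O6-O2 breaks and O6-H6 breaks. H6 passes to O8, where H6-O8 forms. C1-C10 drops to a single bond, O2-C5 rises to a double bond, and C5-O8 drops to a single bond. The one group that differs sits on C10, directly on an atom that forms a new bond to oxygen. In the acetyl(methyl)amino member it is a nitrogen bonded to C10 that also carries a methyl group and an acetyl group; in the isopropyl member it is a branched carbon bonded to C10 that carries two methyl groups and a hydrogen. Each member gives an epoxide, in which C10 keeps its methyl group and the varied group. The epoxide ring has three members, two carbons and one oxygen. The second product in both is acetic acid.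

Either member's barrier starts from the separated molecules; all barriers here are electronic energies from one level, B3LYP-D3(BJ)/def2-SVP; no structure is optimised anew in the solvent model: the geometries are the gas-phase ones; gaps of 1.0 kcal/mol or less are left uncalled. The barriers in the gas phase are 7.7 kcal/mol for the acetyl(methyl)amino member and 9.2 kcal/mol for the isopropyl member; between the two lies a gap of 1.5 kcal/mol, the acetyl(methyl)amino member being the lower. The acetyl(methyl)amino member's barrier stands at 8.1 kcal/mol and the isopropyl member's at 7.1 kcal/mol in a conductor-like polarizable continuum model of acetonitrile: 1.0 kcal/mol apart, and so too close to call. The barriers move by +0.4 kcal/mol for the acetyl(methyl)amino member and by -2.1 kcal/mol for the isopropyl member between the gas phase and the conductor-like model of acetonitrile; the gap, the isopropyl member's barrier less the acetyl(methyl)amino member's, goes from +1.5 kcal/mol to -1.0 kcal/mol: a move of 2.5 kcal/mol. Over 539 counted pairs, made of 397 reactions of this class, the same change of medium moves a barrier by 1.7 kcal/mol in the median and a pair's gap by 0.5 kcal/mol, sizes without sign; eight of ten gaps move by 1.3 kcal/mol or less; of the 380 pairs whose gap is called in the gas phase, the order is kept in the conductor-like model of acetonitrile by 320, turned round by 3 and too close to call for 57; this pair is one of those counted. If a further pair of this class is in question, what the gap is in the gas phase serves as the estimate in the conductor-like model of acetonitrile, and 1.3 kcal/mol is what eight of ten keep within; a barrier by itself moves by 1.7 kcal/mol in the median, at least twice as far as a gap (0.5 kcal/mol); these numbers are on the change of medium alone, not on how true the continuum model is. With 2.5 kcal/mol, the move of this pair's gap lies beyond the 1.3 kcal/mol that eight of ten keep; the pair's order, called in the gas phase, comes too close to call in the conductor-like model of acetonitrile.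

How often such an estimate holds was counted on some computed cases of the class; for further cases it may hold less often.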